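`C[C:3](C)=[O+:4][O-:7].C[NH:9]C`

Question: which bonds does this step make and break, and where does the step stand in its class? Two methyl groups sit on C3 and two on N9 in the reaction as drawn: `C[C:3](C)=[O+:4][O-:7].C[NH:9]C>>C[C:3](C)([O:4][OH:7])[N:9](C)C`. The step drawn here, read from left to right, is an addition of an N-H bond across a carbonyl oxide. On the left stands the carbonyl oxide, a chain of C3, O4 and O7 in which C3 is double-bonded to O4, O4 bears the positive formal charge and the end atom O7 bears the negative one. Beside it stands dimethylamine, with H9 as the one hydrogen on N9. On the right stands a single neutral molecule, a hydroperoxide. Two bonds are new: C3-N9 joins the amine nitrogen to the carbon of the carbonyl oxide, and O7-H9 caps the end oxygen. N9-H9 is lost, as H9 passes from N9 to O7. C3-O4 drops to a single bond. In the product C3 bears four single bonds, and N9 has no hydrogen left. The geometries come from B3LYP-D3(BJ)/def2-SVP and stay the same at both levels; the comparison is of electronic energies in the gas phase; each reaction energy is taken between the separate, relaxed molecules of the two sides. For this step the calculation gives a reaction energy of -42.0 kcal/mol at B3LYP-D3(BJ)/def2-SVP and of -34.8 kcal/mol at B3LYP-D3(BJ)/def2-TZVP, a shift of +7.2 kcal/mol. In this class, with 41 steps counted, the shift has its median at +8.1 kcal/mol; +7.1 kcal/mol to +9.2 kcal/mol holds eight of ten; this step, one of those counted, lies inside that span. With a further step of this class in hand, add 8.1 kcal/mol to its reaction energy at B3LYP-D3(BJ)/def2-SVP to estimate the one at B3LYP-D3(BJ)/def2-TZVP, usually to within 1.1 kcal/mol (how far that span reaches from its median); it is the shift's spread that the margin measures: how near either level comes to the true value is another matter. For this step the rule yields -42.0 kcal/mol plus 8.1 kcal/mol, that is -33.9 kcal/mol; the calculation at B3LYP-D3(BJ)/def2-TZVP has -34.8 kcal/mol, a gap of 0.9 kcal/mol, inside the margin; without the median shift the two values lie 7.2 kcal/mol apart.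

How often such an estimate holds was counted on some computed cases of the class; for further cases it may hold less often.

For steps of this kind the more reliable ωB97M-V/def2-TZVP puts the reaction energy about 8 kcal/mol lower than B3LYP-D3(BJ)/def2-TZVP does, which would make it about -43 kcal/mol for this step.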